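Student: In `C/[CH:4]=[N:8]/[H].[H]/[N:6]=[N:7]\N>>C[C:4]#[N:8].N[NH:7][NH2:6]`, two hydrogens cross from one molecule to the other; of the bonds to hydrogen that form or break, has the bond between the imine nitrogen and its hydrogen come furthest at the transition state?

Tutor: Start with the drawing. One molecule is an imine with a methyl group on its carbon, the other a chain of three nitrogens with a double bond at one end. C4-H4 breaks and N8-H8 breaks, while N7-H4 forms and N6-H8 forms. The products are a nitrile and a saturated chain of three nitrogens. To name the molecules, partner A is `[H]/[N:8]=[CH:4]/C`, which bears H4, H8, C4 and N8, and partner B is `[H]/[N:6]=[N:7]\N`, which bears N6 and N7. In the calculation at either end of the path the molecules lie side by side in one complex.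

The Wiberg bond orders (IAO basis, at B3LYP-D3(BJ)/def2-SVP) of the bonds that change, each at the reactant end of the path, at the transition state and at the product end: N7-H4 0.00, 0.40, 0.91; N6-H8 0.04, 0.67, 0.92; C4-H4 0.92, 0.52, 0.00; N8-H8 0.87, 0.24, 0.00; C4-N8 1.99, 2.29, 2.87; N7-N6 1.83, 1.30, 1.03.

N8-H8 is the bond of your question, between the imine nitrogen and its hydrogen, and N7-H4 joins the hydrogen of the imine carbon to the middle nitrogen of the chain: at the transition state N8-H8, which breaks, has gone through 72% of its change in bond order, the most among the bonds that form or break, and N7-H4, which forms, through 43%, the least. Both hydrogens start on the imine, and the calculation finds that to reach its shape at the transition state partner A needs 67.9 kcal/mol of electronic energy and partner B 13.7 kcal/mol at B3LYP-D3(BJ)/def2-SVP in the gas phase: the larger part of the distortion is partner A's.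

In e, and once more in the order reactant end of the path, transition state, product end, the named atoms bear these IAO charges, at B3LYP-D3(BJ)/def2-SVP: H4 0.09, 0.13, 0.23; C4 0.05, 0.04, 0.15; N8 -0.43, -0.33, -0.26; H8 0.25, 0.25, 0.24; N6 -0.32, -0.35, -0.47; N7 0.02, -0.09, -0.22.

N7 is the middle nitrogen of the chain, with the amino group on one side and N6 on the other; on the way to the transition state N7 has become more negative by 0.11 e: the largest such shift among the named atoms. N8 is the nitrogen of the imine, joined to C4, and among the named atoms N8 has become more positive by 0.10 e on the way to the transition state, more than any other.

Reactant end of the path, transition state, product end: in that order, the sum of the Wiberg orders of the changing bonds that end at one atom: N7 (N7-H4 and N7-N6): 1.83, 1.70, 1.94, the transition state's the lowest of the three; N8 (N8-H8 and C4-N8): 2.86, 2.53, 2.87, the transition state's the lowest of the three.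

For this passage of two hydrogens through a ring of six reacting atoms the computed result is a barrier of 44.1 kcal/mol in electronic energy above the separated molecules at ωB97M-V/def2-TZVP//B3LYP-D3(BJ)/def2-SVP in the gas phase.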